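What sits on the reacting atoms, before anything moves? The drawing comes first: `c1ccc(O[C:9](=[CH2:8])[CH2:1][S:2][C:7]#[N:3])cc1>>c1ccc(O[C:9]([CH2:8][N:3]=[C:7]=[S:2])=[CH2:1])cc1`. On the left, S2 is bonded to the methylene carbon C1 and to C7, the carbon of the cyano group whose nitrogen is N3. C1 is joined to C9. C9 carries the phenoxy group through its oxygen, and its double bond runs to the methylene end C8. The phenoxy group therefore stands on the middle carbon of the three, bonded to neither S2 nor N3.

Comparing the two sides, N3-C8 forms and S2-C1 breaks. C1-C9 rises to a double bond, C9-C8 drops to a single bond, C7-N3 drops from a triple to a double bond, and C7-S2 rises to a double bond. The atoms S2, C1, C9, C8, N3 and C7 are the six of the ring that the reacting atoms form at the transition state.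

As drawn, from left to right, this step is a [3,3]-sigmatropic rearrangement of an allylic cyanate or thiocyanate to an isocyanate or isothiocyanate.

What height should one look for, and how much energy should the step release? The forecaster reasoned that the phenoxy group on C9 would support positive character in the allyl part as S2-C1 loosened, but was probably mistaken, since a group on the middle carbon cannot delocalise charge that sits on the end carbons. It expected negative charge on the departing sulfur to keep the barrier from sinking further. The forecaster judged the height from the mild heating that it recalled for such rearrangements. The forecaster reasoned that the product should lie distinctly below the reactant, since a carbon-sulfur single bond gives way to a carbon-nitrogen single bond.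

Any answer needs a convention. Unless something else is named, an energy here is an electronic energy at ωB97M-V/def2-TZVP on geometries from B3LYP-D3(BJ)/def2-SVP in the gas phase and a barrier is counted from the reactant at its lowest located minimum.

How high, then, is the saddle point? The calculation puts the step at a 30.4 kcal/mol barrier in electronic energy above the reactant at its lowest located minimum at ωB97M-V/def2-TZVP//B3LYP-D3(BJ)/def2-SVP in the gas phase. The blind forecast of 24.0 kcal/mol for the barrier in electronic energy above the reactant at its lowest located minimum at ωB97M-V/def2-TZVP//B3LYP-D3(BJ)/def2-SVP in the gas phase proved 6.4 kcal/mol too low.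

Does the answer depend on where the count begins? The minimum at the reactant end of the path is a starting point of its own, and from it the calculation has a 30.4 kcal/mol barrier in electronic energy above the minimum at the reactant end of the path at ωB97M-V/def2-TZVP//B3LYP-D3(BJ)/def2-SVP in the gas phase.

What does the choice of level do to the same structures? Level after level on the same structures (the saddle point and the minima on both sides, from B3LYP-D3(BJ)/def2-SVP), the barrier in electronic energy above the reactant at its lowest located minimum in the gas phase reads 21.4 kcal/mol at B3LYP-D3(BJ)/def2-SVP, 22.0 kcal/mol at B3LYP/6-31G(d), 28.9 kcal/mol at ωB97X-D/def2-SVP, 30.1 kcal/mol at ωB97X-D/def2-TZVP and 30.4 kcal/mol at ωB97M-V/def2-TZVP. A sceptic then wants each shift against the level that supplied the geometries. Going from B3LYP-D3(BJ)/def2-SVP to B3LYP/6-31G(d)//B3LYP-D3(BJ)/def2-SVP, in electronic energy in the gas phase, moves the barrier, counted from the reactant at its lowest located minimum, by 0.6 kcal/mol: the two values count as about the same. Next, going from B3LYP-D3(BJ)/def2-SVP to ωB97X-D/def2-SVP//B3LYP-D3(BJ)/def2-SVP, in electronic energy in the gas phase, raises the barrier, counted from the reactant at its lowest located minimum, by 7.5 kcal/mol. Then, going from B3LYP-D3(BJ)/def2-SVP to ωB97X-D/def2-TZVP//B3LYP-D3(BJ)/def2-SVP, in electronic energy in the gas phase, raises the barrier, counted from the reactant at its lowest located minimum, by 8.7 kcal/mol.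

Where does the step lead? The path shows a reaction energy of -11.3 kcal/mol in electronic energy between the minima at the two ends of the path at B3LYP-D3(BJ)/def2-SVP in the gas phase. The step has a reaction energy of -2.8 kcal/mol in electronic energy between the minima at the two ends of the path at ωB97M-V/def2-TZVP//B3LYP-D3(BJ)/def2-SVP in the gas phase. The calculation adds a reaction energy of -4.1 kcal/mol in electronic energy between the reactant and the product, each at its lowest located minimum at ωB97M-V/def2-TZVP//B3LYP-D3(BJ)/def2-SVP in the gas phase. The blind forecast of -13.0 kcal/mol for the reaction energy in electronic energy between the reactant and the product, each at its lowest located minimum at ωB97M-V/def2-TZVP//B3LYP-D3(BJ)/def2-SVP in the gas phase proved 8.9 kcal/mol too low.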